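Start with what is drawn. The nitrone `C/[N+:1]([O-:6])=[CH:2]/c1ccc(Cl)cc1` has a methyl group and O6 on N1, and a 4-chlorophenyl group on C2. The alkyne `c1coc([C:8]#[CH:9])c1` has the furan ring on C8 and a hydrogen on C9. The reaction as drawn: `C/[N+:1]([O-:6])=[CH:2]/c1ccc(Cl)cc1.c1coc([C:8]#[CH:9])c1>>C[N:1]1[O:6][C:8](c2ccco2)=[CH:9][C@H:2]1c1ccc(Cl)cc1`. Two bonds form, C2-C9 and O6-C8, so a five-membered ring closes, and C2-N1 drops to a single bond and C8-C9 to a double bond.

The second member starts from `C/[N+:1]([O-:6])=[CH:2]/c1ccccc1Cl` and the same alkyne. The one change is the place of the chlorine on the ring. The aryl group stands on C2, an atom that gains a bond. The chlorine itself stands beside the ring carbon joined to C2 in the 2-chlorophenyl member, and opposite that carbon in the 4-chlorophenyl member.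

The forecaster reasoned that the para chlorine would stay remote from the forming bonds. It expected the ortho chlorine to sit right beside C2 and to get in the way of the incoming alkyne at the transition state. It also expected the ortho ring to lose its alignment with the developing bonds. The forecaster assumed that chlorine would act electronically in much the same way from either position. The forecaster concluded that the 4-chlorophenyl member would have the lower barrier. The forecaster thought a terminal alkyne would be a slim partner that should keep the gap between the members limited.

Here the level is ωB97M-V/def2-TZVP//B3LYP-D3(BJ)/def2-SVP in the gas phase, energies are told in electronic energy and a barrier is measured from the separated molecules, save where something else is named. On the order of the two barriers, the blind forecast that the 4-chlorophenyl member would have the lower barrier does not hold: the barrier in electronic energy above the separated molecules at ωB97M-V/def2-TZVP//B3LYP-D3(BJ)/def2-SVP in the gas phase for the 2-chlorophenyl member, 14.1 kcal/mol, is lower than that for the 4-chlorophenyl member, 15.2 kcal/mol. The blind forecast of 1.3 kcal/mol for the gap by which the 4-chlorophenyl member would lie below the other, both barriers taken in electronic energy above the separated molecules at ωB97M-V/def2-TZVP//B3LYP-D3(BJ)/def2-SVP in the gas phase, came out 2.4 kcal/mol too large. In the calculation, the barrier in electronic energy above the separated molecules at ωB97M-V/def2-TZVP//B3LYP-D3(BJ)/def2-SVP in the gas phase of the 2-chlorophenyl member lies 1.1 kcal/mol below that of the 4-chlorophenyl member.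

Now the two transition states. The aryl group stands on C2. The bond to ask about is C2-C9, and then O6-C8. By bond order is meant the Wiberg bond order in the IAO basis, at B3LYP-D3(BJ)/def2-SVP. The two members are about the same in the C2-C9 distance, the O6-C8 distance, the mean share of their change in bond order that the two forming bonds have made and the synchronicity, all at the transition state. As for the place of each transition state on the path, the transition state is early in both members.

Where the step ends is a separate question: the reaction energy in electronic energy between the separate, relaxed molecules of the two sides at ωB97M-V/def2-TZVP//B3LYP-D3(BJ)/def2-SVP in the gas phase for the 4-chlorophenyl member, -48.3 kcal/mol, is higher than that for the 2-chlorophenyl member, -50.4 kcal/mol. The last thing to look at is the geometry's own level, where the barrier in electronic energy above the separated molecules at B3LYP-D3(BJ)/def2-SVP in the gas phase for the 4-chlorophenyl member, 11.0 kcal/mol, is higher than that for the 2-chlorophenyl member, 9.9 kcal/mol.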